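What could be seen before any computing was the pair of drawn molecules, the list of bonds that change, and the method to be used. What could not be seen was any energy, any length, any bond order. The reaction is `[H]/N=C(/N)[CH:1]=[O:5].C[CH:9]=[O:7]>>[H]/N=C(/N)[CH:1]1[O:5][CH:9](C)[O:7]1`, and partner A is `[H]/N=C(/N)[CH:1]=[O:5]`, which bears C1 and O5, and partner B is `C[CH:9]=[O:7]`, which bears O7 and C9. As drawn, an amidine group is attached to C1 and a methyl group to C9. C1-O7 forms and C9-O5 forms, so a ring of two carbons and two oxygens closes, with the oxygens across from each other. C1-O5 drops to a single bond, and C9-O7 drops to a single bond.

Which of the new bonds would be the shorter one at the saddle point? The forecaster reasoned, mistakenly, that the nitrogen lone pairs of the amidine group push electron density toward O5 and leave C1 a poor acceptor, when in fact an amidine attached through its carbon cannot donate them to the carbonyl and is electron-withdrawing. It reasoned that C9 of the plain aldehyde should be a good electrophile. The forecaster concluded that O5 would reach C9 while O7 trailed toward C1, so that C9-O5 should be clearly the shorter contact and C1-O7 the longer one.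

Where on the path would the saddle point lie, and how high? The forecaster argued that two carbonyl pi bonds are traded for two ordinary sigma bonds in a small ring, so that the step should cost energy. The forecaster inferred that the transition state should look like the product and should therefore be late. It reasoned that a four-centre closure, which has to reorganise two double bonds, should be electronically disfavoured, so that the climb out of the encounter complex should be large.

Now to the optimised structure, beginning with the contact between the carbon next to the amidine group and the oxygen of partner B. The saddle point, where the reacting atoms form a ring of four atoms, has a C1-O7 distance of 1.80 Å at the transition state. On this length, the forecast of 2.30 Å for C1-O7 was 0.50 Å too long.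

The other contact joins the oxygen of partner A to the carbon that bears the methyl group. Here the geometry shows a C9-O5 distance of 1.90 Å. The forecast of 1.80 Å for C9-O5 was 0.10 Å too short, which counts as a hit. But the guess that C9-O5 would be clearly the shorter contact does not hold: C1-O7 is the shorter one. For reference, the finished ring has a C1-O7 distance of 1.43 Å at the product end of the path and a C9-O5 distance of 1.43 Å.

How far have the bonds come at that geometry? A convention is needed for this question: the bond orders are of Wiberg's kind, in the IAO basis and the charges are IAO charges, at B3LYP-D3(BJ)/def2-SVP. By that count, C1-O7 has covered 48% of the way to its product bond order at the transition state, and C9-O5 has covered 41% of the way to its product bond order. The two carbonyl bonds stand at a C1-O5 bond order of 1.31 and a C9-O7 bond order of 1.32. Over the pair of new bonds, the two forming bonds have made 44% of their change in bond order on average. The motion across the saddle point belongs to a single imaginary frequency of 810i cm-1, and of the stretching of the two forming bonds in the imaginary mode, C1-O7 makes up 51%. Regarding the place of the saddle point on the path, the blind forecast that the transition state would be late does not hold: the saddle point is central.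

How high is the climb? For the energies, the level is ωB97M-V/def2-TZVP//B3LYP-D3(BJ)/def2-SVP in the gas phase and the energies are given in electronic energy, unless something else is named; a barrier is counted from the complex of the two partners. The ring lies above the complex, with a reaction energy in electronic energy between the minima at the two ends of the path at ωB97M-V/def2-TZVP//B3LYP-D3(BJ)/def2-SVP in the gas phase that comes to 5.2 kcal/mol. Three functionals were applied to one set of geometries: on the geometries optimised at B3LYP-D3(BJ)/def2-SVP, the saddle point's and those of the minima on both sides, the barrier in electronic energy above the complex of the two partners in the gas phase comes to 46.3 kcal/mol at B3LYP-D3(BJ)/def2-SVP, 44.4 kcal/mol at M06-2X/def2-TZVP and 42.6 kcal/mol at ωB97M-V/def2-TZVP. As to the height, the blind forecast of 42.0 kcal/mol for the barrier in electronic energy above the complex of the two partners at ωB97M-V/def2-TZVP//B3LYP-D3(BJ)/def2-SVP in the gas phase was 0.6 kcal/mol too low, which counts as a hit.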